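How high is the barrier when this sulfonyl azide meets this alkyne, and how far does the number shift with the surroundings a paper quotes it for?

Look at what the drawing puts on each reacting atom: `CS(=O)(=O)[N:5]=[N+:4]=[N-:6].CC(C)(C)OC[C:7]#[CH:3]>>CC(C)(C)OC[c:7]1[n:6][n:4][n:5](S(C)(=O)=O)[cH:3]1`. In the azide, the nitrogens are bonded in the chain N5, N4, N6. N5 carries the methanesulfonyl group, so a sulfur with two oxygens and a methyl group sits directly on that nitrogen. N4, in the middle, carries a formal plus charge and has no substituent. N6, at the end, carries a formal minus charge and also has no substituent. In the alkyne, C3 and C7 share the triple bond. C3 is the terminal carbon and carries a hydrogen. C7 carries a methylene group. That methylene group is bonded to an ether oxygen, and the oxygen carries a tert-butyl group.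

Now read across the arrow. The product is a five-membered ring made of N5, N4, N6, C7 and C3. Two bonds form: N5-C3 joins the sulfonyl-bearing nitrogen to the terminal carbon, and N6-C7 joins the end nitrogen to the carbon with the ether arm. The drawing fixes which end goes where: C3, with its hydrogen, stands between N5 and C7 in the ring, and N4 links N5 to N6. The formal charges of the azide are gone in the drawn product, and the triple bond of the alkyne has become a ring bond. The methanesulfonyl group stays on N5, the hydrogen stays on C3, and the tert-butoxymethyl arm stays on C7. Both new bonds belong to this one step. How high is the barrier to closing that ring?

Energies are electronic, at B3LYP-D3(BJ)/def2-SVP; the barrier is counted from the complex of the two partners; each number in a solvent rests on single points at the gas-phase geometries and is set against the gas phase; 0.5 kcal/mol or less counts as about the same. The calculation gives this cycloaddition a barrier of 24.0 kcal/mol in the gas phase. The conductor-like model raises the barrier by 0.1 kcal/mol in acetonitrile and leaves it unchanged to the tenth of a kcal/mol in toluene: both count as about the same as in the gas phase. SMD lowers the barrier by 0.1 kcal/mol in acetonitrile and lowers it by 0.6 kcal/mol in toluene: the first counts as about the same as in the gas phase. For toluene SMD leaves the barrier 0.6 kcal/mol below the conductor-like model's, the larger of the two gaps between the models. Charges are IAO charges. The labelled atoms are the azide nitrogens N4, N5 and N6 and the alkyne carbons C3 and C7: N5-C3 and N6-C7 form at them, and N4-N6 and C3-C7 change in bond order. The labelled atoms bear 0.26 e less charge, whatever its sign, at the transition state than at the reactant end of the path. Of every 100 steps computed alike whose labelled atoms bear over 0.10 e less charge, signs aside, at the transition state, acetonitrile in the conductor-like model lowers the barrier in 31, leaves it about the same in 35 and raises it in 34: this step is one of the 35 with about the same barrier; in SMD acetonitrile leaves this step's barrier about the same.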